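Both members show the same drawn change. In `O=CN[CH:4]=[O:7]>>O=C[NH+]=[C-:4][OH:7]`, the formamido member, H4 sits on the formyl carbon C4 in the reactant and on the carbonyl oxygen O7 in the product. C4-H4 breaks and O7-H4 forms. The ureido member, `NC(=O)N[CH:4]=[O:7]>>NC(=O)[NH+]=[C-:4][OH:7]`, has the same named atoms and the same two bonds. At the saddle point the reacting atoms C4, H4 and O7 form a ring of three atoms in either case. In the product as drawn, the nitrogen next to C4 bears a formal positive charge and a double bond to C4, C4-O7 has dropped from a double to a single bond, and C4 bears a formal negative charge.

What is changed is the group on C4, and within that group only its outer part. The nitrogen bonded to C4 is common to both members. On its other side it carries a formyl group in the formamido member and a carbamoyl group, with an amino group of its own, in the ureido member. The change therefore sits two atoms from C4, beyond the shared nitrogen.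

The forecaster reasoned that the saddle point would carry electron deficiency at C4. It reasoned that electron density fed into C4 through the nitrogen should lower the barrier. The forecaster judged the second formyl group to be a strong acceptor that would draw the nitrogen lone pair toward itself. The carbamoyl carbonyl was thought to be a weaker acceptor, fed as the forecaster pictured it by its own amino group, so that the nitrogen would keep more donor ability toward C4. The forecaster expected the ureido member to have the lower barrier, and it expected a real but limited gap between two acceptors.

A word on conventions comes before any energy: barriers are counted from the reactant as the data set optimised it; unless something else is named they are given in electronic energy, in the gas phase, at ωB97X-D3/def2-TZVP. The energies at ωB97X-D3/def2-TZVP are those of the data set of Grambow, Pattanaik and Green; the set checked for each saddle point that the motion of the imaginary mode fits the bonds that change and reports no path followed down from any of them; bond orders, charges and any energy named at B3LYP-D3(BJ)/def2-SVP are ours, on the data set's geometries. On which member has which barrier, the blind forecast that the ureido member would have the lower barrier does not hold: the barrier in electronic energy at ωB97X-D3/def2-TZVP in the gas phase (above the reactant as the data set optimised it) for the ureido member, 81.3 kcal/mol, is higher than that for the formamido member, 77.3 kcal/mol. As to the size of the difference: the blind forecast of 2.0 kcal/mol for the gap by which the ureido member would lie below the other, both barriers taken in electronic energy at ωB97X-D3/def2-TZVP in the gas phase (above the reactant as the data set optimised it), came out 6.0 kcal/mol too large. Set side by side in the calculation, the barrier in electronic energy at ωB97X-D3/def2-TZVP in the gas phase (above the reactant as the data set optimised it) of the formamido member lies 4.0 kcal/mol below that of the ureido member.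

Next the two saddle points themselves; here the bond orders are of Wiberg's kind, in the IAO basis and the charges are IAO charges, at B3LYP-D3(BJ)/def2-SVP on the data set's geometries. For the two changing bonds and their outer atoms, the two members are about the same in the share of its change in bond order that O7-H4 has made, the share of its change in bond order that C4-H4 has made, the charge on H4 and the charge on O7, all at the transition state. On the position of the saddle point, the transition state is early in both members. The atom that bears the varied group is C4. The computed structures show C4 with a charge of 0.07 e at the transition state of the formamido member and C4 with a charge of 0.09 e at the transition state of the ureido member. For the product side of the step, the reaction energy in electronic energy at ωB97X-D3/def2-TZVP in the gas phase (between the two sides as the data set optimised them) for the ureido member, 44.1 kcal/mol, is higher than that for the formamido member, 37.8 kcal/mol.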